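Let us put the drawing on the board and look at it for a while: `O1[CH2:7]O[C@@]2(C1=CC([C@H](CC=C)C2)=O)Oc1c(OC)cc(CC=C)cc1OC.c12C([N:4](C(=O)c1cccc2)[O:9])=O>>C=CC[C@@H]1C[C@]2(C(=CC1=O)O[CH:7]O2)Oc1c(cc(CC=C)cc1OC)OC.O=C1[N:4](C(=O)c2ccccc21)[OH:9]`. On the left we have the substrate and the phthalimide oxyl. In the substrate, C7 is a methylene carbon in a five-membered ring, and both of its ring neighbours are oxygens. It carries H7. In the oxyl, O9 is bonded to N4. On the right, the former H7 sits on O9, and C7 has lost it. So C7-H7 breaks and H7-O9 forms.

Read left to right, the step is a hydrogen atom transfer to the phthalimide N-oxyl radical.

Let us take up a forecast made from this drawing alone. The forecaster had the drawings, the changing bonds, the method and the questions, and no number. The forecaster reasoned that both oxygens beside C7 would donate lone-pair density and weaken the bond to H7. The forecaster expected that activation to be reduced. One oxygen should have its lone pairs drawn toward the ketone, and the other should feel the inductive pull of the aryloxy group on its ketal carbon. The ring should also limit how well the lone pairs align with the breaking bond. The forecaster judged the oxyl to be strongly electrophilic and this hydrogen only a moderate polar match. It reasoned that the new oxygen-hydrogen bond would be relatively weak for such a bond. Loss of zero-point energy should lower the barrier, and the tighter linear arrangement should raise the free energy slightly. From all this the forecaster inferred a single figure for the barrier. The forecaster pictured a near-symmetric transition state with H7-O9 slightly shorter than C7-H7. It reasoned that oxygen-hydrogen bonds would be inherently shorter. The forecaster guessed a length for each of these two bonds.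

Now we turn to the calculation. For everything that comes next, barriers are counted from the partners' complex, in gas-phase free energy (low modes treated after Grimme, 1 atm and 298 K). Both energies and geometries were computed with a neural network potential named OrbMol v2. The potential was trained to match ωB97M-V with def2-TZVPD. A small network taught on like steps at the potential's target DFT level corrected each electronic energy.

How high is the climb? We write up a barrier of 22.0 kcal/mol. The blind forecast of 14.0 kcal/mol for the barrier turned out 8.0 kcal/mol too low. The start is one located arrangement of the partners, in one conformer, which need not be the lowest.

For the overall balance of the step we add a reaction energy that comes to 10.9 kcal/mol from start to end of the path, with the products still together as one complex.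

Next, the geometry, and we begin with the oxyl itself. Its nitrogen-oxygen bond shows N4-O9 at 1.25 Å in the path's first minimum, then N4-O9 measuring 1.33 Å at the transition state and N4-O9 measuring 1.36 Å at the end of the path.

Now let us look at the two bonds to hydrogen. The new bond gives us H7-O9 measuring 0.98 Å at the product end of the path and H7-O9 measuring 1.22 Å at the saddle point. The guess of 1.22 Å for H7-O9 proved right to the printed digit.

For the bond that breaks, we write C7-H7 measuring 1.09 Å at the reactant end and C7-H7 measuring 1.32 Å in the transition structure. The guess of 1.30 Å for C7-H7 proved 0.02 Å too short. The drawing leaves out a hydrogen bond from H7 to a bridging oxygen (one bond from C7), present at the transition state and at the end. The correction enters the electronic energy only, and the thermal terms are the potential's own.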